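Look at the drawn structure before anything else. The reactant is `C=C(C)CC(O)O`, and with its labels it reads `C[C:5](=[CH2:1])[CH2:9][CH:7](O)[OH:2]`. What sits on the reacting atoms? C7 carries two hydroxyl groups, and one of them is O2 with its hydrogen H2. C7 is joined to the methylene carbon C9, and C9 is joined to C5. C5 bears a methyl group and is doubly bonded to the terminal methylene carbon C1. Count round with me: C1, C5, C9, C7, O2, H2. The reacting atoms form a ring of six atoms at the transition state.

Which bonds have to change to reach `[O:2]=[CH:7]O` and `[CH2:9]=[C:5](C)[CH3:1]`? C1-H2 forms. O2-H2 breaks, and C7-C9 breaks. C7-O2 rises to a double bond, C9-C5 rises to a double bond, and C5-C1 drops to a single bond.

What would you expect from the structures alone? A forecaster who saw no number reasoned that a cyclic shift of electrons round the six atoms offers no place for an intermediate, so the path should run in a single stage. The forecaster thought that the second hydroxyl group on C7 and the methyl group on C5 would help the cleavage. It reasoned all the same that stretching a strong carbon-carbon bond and moving a hydrogen across the ring should be costly, and its estimate of the barrier was made from that. The forecaster argued that the bond from oxygen to hydrogen is weak (a mistake, since it is a strong bond) and polarised and that the hydrogen is light, so O2-H2 should change before C7-C9. Because it judged the reaction to be roughly thermoneutral or mildly exothermic, the forecaster expected a transition state in the middle of the path.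

Now walk along the path with me. Two conventions have to be fixed beforehand. On the energies, barriers are counted from the minimum at the reactant end of the path; unless something else is named they are given in electronic energy, in the gas phase, at B3LYP-D3(BJ)/def2-SVP. On the bonds, by bond order is meant the Wiberg bond order in the IAO basis, by charge the IAO charge.

Where do the hydrogen and the carbon skeleton stand on the way up? Keep your eye on H2 between its two partners and on the link from C7 to C9: 24% into the stretch of the path in which the bonds change, the electronic energy at B3LYP-D3(BJ)/def2-SVP in the gas phase stands at 18.4 kcal/mol above the minimum at the reactant end of the path; C1-H2 is 1.66 Å long (bond order 0.14), O2-H2 is 1.01 Å long (0.71), C7-C9 is 1.77 Å long (0.81).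

How high does the path go? At the top the calculation finds a barrier in electronic energy above the minimum at the reactant end of the path at B3LYP-D3(BJ)/def2-SVP in the gas phase that comes to 32.7 kcal/mol. On the same geometry the second level yields a barrier in electronic energy above the minimum at the reactant end of the path at ωB97M-V/def2-TZVP//B3LYP-D3(BJ)/def2-SVP in the gas phase that comes to 38.5 kcal/mol. As for the height, the blind forecast of 37.0 kcal/mol for the barrier in electronic energy above the minimum at the reactant end of the path at B3LYP-D3(BJ)/def2-SVP in the gas phase was 4.3 kcal/mol too high.

And where on the path does that top lie? The transition state comes at 42% of the stretch of the path in which the bonds change. On its position, the blind forecast that the transition state would be central holds: judged by how far the bond changes have come, the transition state is central.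

Next, look just beyond the top and ask again where H2 sits and how long the link from C7 to C9 has become: 50% into the stretch of the path in which the bonds change, the electronic energy at B3LYP-D3(BJ)/def2-SVP in the gas phase stands at 30.7 kcal/mol above the minimum at the reactant end of the path; C1-H2 is 1.16 Å long (bond order 0.70), O2-H2 is 1.54 Å long (0.18), C7-C9 is 1.93 Å long (0.44).

Does anything interrupt the way between the two ends? The blind forecast that the path would run in one stage holds: the path runs in one stage.

That leaves the sequence of the two breaking bonds. Here the calculation offers you three markers. O2-H2 reaches half of its change at 39% of the stretch of the path in which the bonds change, and C7-C9 reaches half of its change at 47% of that stretch. For the bond that forms, C1-H2 reaches half of its change at 40% of that stretch. Concerning the sequence itself, the blind forecast that O2-H2 would change before C7-C9 along the path has these numbers leaning in its favour: they put O2-H2 ahead, though not by enough on every measure for a firm call.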